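`C[C:5](=[O:7])/[CH:6]=[CH:3]\[O:4][C:2](=O)c1ccncc1>>C/[C:5]([O:7][C:2](=O)c1ccncc1)=[CH:6]/[CH:3]=[O:4]`

`C[C:5](=[O:7])/[CH:6]=[CH:3]\[O:4][CH:2]=O>>C/[C:5]([O:7][CH:2]=O)=[CH:6]/[CH:3]=[O:4]`

As drawn, from left to right, either reaction is a 1,5-shift of an acyl group between the two oxygens of an enol ester of a 1,3-dicarbonyl compound.

The two structures differ in one group, the group on C2: a pyridine ring, joined through the carbon opposite its nitrogen, in the 4-pyridyl member, and a hydrogen atom in the hydrogen member. In each reactant C2 is the carbonyl carbon of an ester, and the single-bonded ester oxygen O4 is attached to the alkene carbon C3. C3 is double-bonded to C6, and C6 is bonded to the ketone carbon C5, which carries a methyl group and the carbonyl oxygen O7. In both reactions the O7-C2 bond forms and the O4-C2 bond breaks. C3-O4 rises to a double bond and C6-C3 drops to a single bond; C5-C6 rises to a double bond and O7-C5 drops to a single bond. The varied group is bonded directly to C2, the atom that gains one of these bonds and loses the other. Each product is an aldehyde at C3, with O4 as its carbonyl oxygen, and an enol ester at O7, with C5 bearing the methyl group and O7, and C2 attached to O7.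

The two barriers have one kind of zero: the reactant at its lowest located minimum; the energies at both levels rest on the geometries optimised at B3LYP-D3(BJ)/def2-SVP; gaps of 1.0 kcal/mol or less are left uncalled; the numbers compared are electronic energies in the gas phase.

For the 4-pyridyl member the barrier at B3LYP/def2-SVP is 19.9 kcal/mol, for the hydrogen member it is 15.1 kcal/mol: the hydrogen member has the lower one, by 4.8 kcal/mol.

The 4-pyridyl member's barrier stands at 18.2 kcal/mol and the hydrogen member's at 14.5 kcal/mol at B3LYP-D3(BJ)/def2-SVP; the gap is 3.7 kcal/mol, and the lower barrier is the hydrogen member's.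

Going from B3LYP/def2-SVP to B3LYP-D3(BJ)/def2-SVP, the barrier of the 4-pyridyl member moves by -1.7 kcal/mol, that of the hydrogen member by -0.6 kcal/mol; the hydrogen member's barrier less the 4-pyridyl member's makes a gap of -4.8 kcal/mol before the change and of -3.7 kcal/mol after, a move of 1.1 kcal/mol.

For the 311 pairs counted in this class, which 235 reactions make up, the median size of a barrier's move is 0.6 kcal/mol, that of a gap's move 0.2 kcal/mol; 1.0 kcal/mol or less holds for eight of ten gaps; 179 of the pairs have a gap that is called at B3LYP/def2-SVP: at B3LYP-D3(BJ)/def2-SVP the order is kept in 159 of these, turned round in none and too close to call in 20; the count holds this pair too.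

Should a further pair of this class come up, the gap at B3LYP/def2-SVP stands for the gap at B3LYP-D3(BJ)/def2-SVP, give or take 1.0 kcal/mol in eight cases of ten; a single barrier is another matter: its median move, 0.6 kcal/mol, is at least twice the gap's, 0.2 kcal/mol; these numbers are on the change of level alone, not on how true either level is.

With 1.1 kcal/mol, the move of this pair's gap lies beyond the 1.0 kcal/mol that eight of ten keep; the hydrogen member has the lower barrier at B3LYP/def2-SVP and at B3LYP-D3(BJ)/def2-SVP alike: the order holds.

How often such an estimate holds was counted on some computed cases of the class; for further cases it may hold less often.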